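To the forecaster, the step was a ring expansion in which a three-membered oxygen ring would become a five-membered one. The structures are the reactant `C/[C:7](=[N:5]\N)[C@:2]1(C)O[CH2:1]1` and the product `C[C:7]1=[C:2](C)O[CH2:1][N:5]1N`. In the reactant C1, C2 and the oxygen make up the small ring, C7 is attached to C2, and N5 is double-bonded to C7 and carries an amino group. Between reactant and product C2-C1 breaks and C1-N5 forms. C2-C7 rises to a double bond and C7-N5 drops to a single bond. The four reacting atoms C1, C2, C7 and N5 form a ring of four atoms at the transition state, while the oxygen is bonded to C1 and to C2 in both drawn structures.

The forecaster reasoned that cleaving the carbon-carbon bond of the small ring should be costly, since it judged this bond to be strong. It thought that the relief from opening the ring would be won only once the bond was largely gone. The forecaster argued that the nitrogen lone pair, made more available by the neighbouring amino group, would help the attack, and that the two methyl groups would give some support to the developing double bond. The forecaster pictured a cramped and bent approach of the nitrogen to the methylene carbon. From this the forecaster concluded that the barrier should be that of an uncatalysed thermal reorganisation in which a strong single bond is given up. For the geometry the forecaster expected both events to be advanced but incomplete, with the breaking bond stretched and the forming bond shortened to a comparable separation. The forecaster assumed that breaking and making would be roughly balanced and that the reaction would release a moderate amount of energy, so it expected a central transition state.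

The geometry of the saddle point comes next: the calculation gives lengths of 2.42 Å for C1-N5 and 1.99 Å for C2-C1 at the transition state. A word on the electronic measures: the charges are IAO charges and the bond orders are of Wiberg's kind, in the IAO basis, at B3LYP-D3(BJ)/def2-SVP on the data set's geometries. By these measures the calculation gives a C2-C1 bond order of 0.49 at the transition state and a C1-N5 bond order of 0.22. On how far each has come: C2-C1 has made 49% of its change in bond order, and C1-N5 has made 20% of its change in bond order. On the two compared: at the transition state, C2-C1 is further along than C1-N5. Breaking and making are thus less balanced than the forecaster assumed. For the two bonds of the conjugated unit the calculation gives a C2-C7 bond order of 1.22 at the transition state and a C7-N5 bond order of 1.59. On the average: the two forming and breaking bonds have made 34% of their change in bond order on average.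

The remaining question is how high the saddle point stands. For the energies, the level is B3LYP-D3/TZVP in the gas phase and the energies are given in electronic energy, unless something else is named; a barrier is counted from the reactant as the data set optimised it on its own. The saddle point and the energies, at B3LYP-D3/TZVP, come from the RGD1 data set, which assigned the saddle point to this reaction with a trained classifier and reports no path followed from it at a DFT level; ours, on the data set's geometries, are the bond orders and charges, at B3LYP-D3(BJ)/def2-SVP. The calculation gives a barrier of 54.4 kcal/mol in electronic energy at B3LYP-D3/TZVP in the gas phase (above the reactant as the data set optimised it on its own). Between the two sides it gives a -5.4 kcal/mol reaction energy in electronic energy at B3LYP-D3/TZVP in the gas phase (between the molecules of the two sides, each as the data set optimised it on its own). For the back reaction it gives a 59.8 kcal/mol reverse barrier in electronic energy at B3LYP-D3/TZVP in the gas phase (above the product as the data set optimised it on its own).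

The verdicts are taken item by item. On the barrier: the blind forecast of 44.0 kcal/mol for the barrier in electronic energy at B3LYP-D3/TZVP in the gas phase (above the reactant as the data set optimised it on its own) was 10.4 kcal/mol too low. On the forming bond: the blind forecast of 2.05 Å for C1-N5 at the transition state was 0.37 Å too short. On the breaking bond: the forecast of 2.15 Å for C2-C1 was 0.16 Å too long. On the position of the transition state: the blind forecast that the transition state would be central does not hold: the saddle point is early.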